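What did the forecaster have in hand? The drawn structures, the bonds that change, the method and the medium; no energy, no length, no bond order. The reactant is `[H]/N=C(/N)CCN`, with labels `[H]/N=[C:5](/N)[CH2:4][CH2:2][NH2:6]`, and it goes to `[CH2:4]=[CH2:2]` and `N=[C:5](N)[NH2:6]`. Reading the drawing, N6 sits on C2, C2 on C4, and C4 on the amidine carbon C5. C5-N6 forms. C4-C5 breaks and C2-N6 breaks. No hydrogen changes its place. The reacting atoms N6, C2, C4 and C5 make a ring of four atoms at the transition state.

From this the forecaster reasoned toward a barrier. It reasoned that a ring of four atoms built from saturated single bonds should overlap poorly and should cost dearly. The forecaster thought that the amidine carbon would accept the lone pair of N6 while the alkyl bonds were still largely in place, and that the two nitrogens already on C5 could steady positive character there. The forecaster judged that this help would not offset the cost of giving up two single bonds for one new one, so the barrier was expected to lie above the usual pericyclic range. For so demanding a climb the forecaster expected a central transition state. It pictured the departing C4-C5 bond as clearly stretched, and it expected the incoming C5-N6 contact to be still long.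

What has to be known first is the geometry of the saddle point. Is it a true one? The vibrational analysis shows a single imaginary frequency of 585i cm-1. How close has N6 come to C5? The optimised structure has C5-N6 measuring 1.54 Å at the transition state, to be set beside C5-N6 measuring 1.39 Å at the product end of the path. The blind forecast of 1.90 Å for C5-N6 at the transition state was 0.36 Å too long. Next, how much has the carbon-carbon link to the amidine opened? It starts as C4-C5 measuring 1.52 Å at the reactant end of the path, and the saddle point shows C4-C5 measuring 2.31 Å at the transition state. On this second distance, the forecast of 2.10 Å for C4-C5 was 0.21 Å too short. The third bond of the ring begins as C2-N6 measuring 1.45 Å at the reactant end of the path and is found as C2-N6 measuring 1.67 Å at the transition state.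

Lengths alone do not tell how far each bond has changed; for that a scale is needed, and here the bond orders are of Wiberg's kind, in the IAO basis and the charges are IAO charges. On that scale C5-N6 has covered 75% of the way to its product bond order at the transition state, and C4-C5 has covered 72% of the way to its product bond order. For the remaining bond, C2-N6 has covered 33% of the way to its product bond order. Which of the nitrogen's two bonds has gone further? At the transition state, C5-N6 is further along than C2-N6. The same question can be put along the whole path, where along the path C2-N6 lags behind C5-N6, and the path runs in one stage. What does the mean look like? On average the three forming and breaking bonds stand at 60% of their change in bond order at the transition state. Regarding the place of the saddle point between the two ends, the blind forecast that the transition state would be central holds: the transition state is central.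

Where does the charge go meanwhile? The carbon that is let go by C5 carries -0.27 e on C4 at the reactant end of the path and then -0.57 e on C4 at the transition state. The migrating nitrogen carries -0.54 e on N6 at the reactant end of the path and then -0.31 e on N6 at the transition state.

Only now the energy, and a convention must be fixed: what follows is electronic energy at B3LYP-D3(BJ)/def2-SVP in the gas phase wherever nothing else is named, with each barrier counted from the minimum at the reactant end of the path. How do the two ends compare? The calculation finds a reaction energy in electronic energy between the minima at the two ends of the path at B3LYP-D3(BJ)/def2-SVP in the gas phase that comes to 11.3 kcal/mol. How high is the pass between them? It comes out as a 76.1 kcal/mol barrier in electronic energy above the minimum at the reactant end of the path at B3LYP-D3(BJ)/def2-SVP in the gas phase. The blind forecast of 62.0 kcal/mol for the barrier in electronic energy above the minimum at the reactant end of the path at B3LYP-D3(BJ)/def2-SVP in the gas phase was 14.1 kcal/mol too low.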